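`Fc1cc(F)cc([C:2]2=[CH:9][CH2:4][C:1](=[O:5])[CH2:3]2)c1>>[O+:5]#[C-:1].Fc1cc(F)cc([C:2]([CH:9]=[CH2:4])=[CH2:3])c1`

`Cl[C:2]1=[CH:9][CH2:4][C:1](=[O:5])[CH2:3]1>>[O+:5]#[C-:1].Cl[C:2]([CH:9]=[CH2:4])=[CH2:3]`

The two reactions shown share their class: either one, taken from left to right as drawn, is a cheletropic loss of carbon monoxide from a cyclic ketone to a diene.

One group separates the two reactions: the 3,5-difluorophenyl member has a 3,5-difluorophenyl ring on C2 where the chloro member has a chlorine atom. The left-hand side of each reaction is one molecule, a cyclic ketone with a ring of five carbon atoms that holds one carbon-carbon double bond. The right-hand side is two molecules: carbon monoxide and an open-chain diene. In the ketone, C1 carries O5 and is bonded to C3 and C4. For both members, C4-C1 breaks and C3-C1 breaks, and C1 and O5 stand on the right as carbon monoxide. C1-O5, a double bond in the ketone, is drawn as a triple bond in carbon monoxide. C4-C9 rises to a double bond, C2-C3 rises to a double bond, and C9-C2 drops to a single bond. The ring is gone, and C3, C2, C9 and C4 make up the chain of the diene. The changed group sits on an atom whose bonds change. In the ketone, C2 is a carbon of the ring double bond, next to C3, one of the two carbons bonded to C1. In the diene, C2 is an inner carbon of the chain, between the methylene end C3 and C9.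

Structures are not part of the comparison: reactants and products are those of B3LYP-D3(BJ)/def2-SVP, and so are the harmonic frequencies; the level B3LYP-D3(BJ)/def2-SVP and the gas phase are common to the four reaction energies; both reaction energies are defined alike: the difference between the separate, relaxed molecules of the two sides, with the left-hand side subtracted; reaction energies are ranked with their signs, the more negative being the lower, and not ranked at 1.0 kcal/mol or less apart; free energy is meant at 298.15 K, with each molecule as an ideal gas at 1 atm; two product molecules have more free motion than the one reactant had, and only the free energy counts that gain of entropy.

For the reaction energy in electronic energy the calculation returns 32.1 kcal/mol for the 3,5-difluorophenyl member and 28.3 kcal/mol for the chloro member; the difference comes to 3.8 kcal/mol, and the lower value belongs to the chloro member.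

In free energy the 3,5-difluorophenyl member shows a reaction energy of 17.6 kcal/mol, the chloro member one of 13.5 kcal/mol; the chloro member's reaction energy is the lower of the two, by 4.1 kcal/mol.

The difference, the chloro member's reaction energy less the 3,5-difluorophenyl member's, is itself a reaction energy: that of a formal exchange, the chloro member's reaction run forwards and the 3,5-difluorophenyl member's run backwards.

The 3,5-difluorophenyl member's reaction energy shifts by -14.5 kcal/mol between electronic energy and free energy; the chloro member's shifts by -14.8 kcal/mol; the difference reads -3.8 kcal/mol in electronic energy and -4.1 kcal/mol in free energy and so changes by 0.3 kcal/mol.

The count for this class covers 320 pairs built from 264 reactions: 0.3 kcal/mol is the median size of a difference's change, 14.8 kcal/mol that of a reaction energy's shift; in eight pairs out of ten the change is 0.7 kcal/mol or less; ranking is possible in electronic energy for 192 pairs: in free energy the ranking comes out the same in 163, opposite in none, too close to call in 29; this pair was itself counted.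

For a pair of the class that was not counted, the difference in electronic energy is kept as the estimate in free energy, with 0.7 kcal/mol either way covering eight cases out of ten; the ranking is kept in 163 of 192 ranked pairs; the 0.3 kcal/mol of a difference compares with 14.8 kcal/mol for a reaction energy on its own: at least double; whether the harmonic treatment is right in itself, these counts do not say.

In this pair the difference changes by 0.3 kcal/mol, within the rule's 0.7 kcal/mol; the chloro member stays the lower member, in electronic energy and in free energy.

How often such an estimate holds was counted on some computed cases of the class; for further cases it may hold less often.

For steps of this kind the more reliable ωB97M-V/def2-TZVP puts the electronic reaction energy about 5 kcal/mol lower than B3LYP-D3(BJ)/def2-SVP does.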